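In `C[C@@:2]1([CH:4]=O)[CH:5]=[CH:9][CH:8]=[C:3]1Oc1ccccc1>>C[C:2]1=[CH:5][CH:9]=[CH:8][C@:3]1(Oc1ccccc1)[CH:4]=O` one bond has to be made, C4-C3, and one has to be broken, C4-C2. C4 is the carbon of the aldehyde group, and in the reactant it is bonded to C2, the ring carbon that also carries the methyl group; C3, the neighbouring atom of the five-membered ring, carries the phenoxy group. The rest of the ring has to answer to that exchange: C2-C5 rises to a double bond and C8-C9 rises to a double bond, while C3-C8 drops to a single bond and C9-C5 drops to a single bond. As drawn, from left to right, this step is a [1,5]-sigmatropic shift of an acyl group around a cyclopentadiene ring. In the product, C3 is the ring carbon that holds both the phenoxy group and the aldehyde group, and C2 keeps the methyl group.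

The saddle point and the minima on both sides were optimised at B3LYP-D3(BJ)/def2-SVP in the gas phase. Every other level discussed here is a single point on those geometries. Two questions stand open. How high is the barrier for carrying C4 from C2 across to C3, and what does the reaction energy come to? And how far do those numbers differ from one level to the next on these geometries?

Barriers are counted from the reactant at its lowest located minimum; unless something else is named they are given in electronic energy, in the gas phase, at B3LYP-D3(BJ)/def2-SVP. For the step as drawn, the calculation finds a barrier in electronic energy above the reactant at its lowest located minimum at B3LYP-D3(BJ)/def2-SVP in the gas phase that comes to 23.8 kcal/mol. Beside it stands a reaction energy in electronic energy between the separate, relaxed molecules of the two sides at B3LYP-D3(BJ)/def2-SVP in the gas phase that comes to 1.8 kcal/mol.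

The second question can be taken one basis set after another. Keeping the functional of the optimisation and changing the basis set, the same geometries yield a barrier in electronic energy above the reactant at its lowest located minimum at B3LYP-D3(BJ)/def2-TZVP//B3LYP-D3(BJ)/def2-SVP in the gas phase that comes to 24.2 kcal/mol. The companion figure for the two sides is a reaction energy in electronic energy between the separate, relaxed molecules of the two sides at B3LYP-D3(BJ)/def2-TZVP//B3LYP-D3(BJ)/def2-SVP in the gas phase that comes to 1.9 kcal/mol. In electronic energy in the gas phase, the change from B3LYP-D3(BJ)/def2-SVP to B3LYP-D3(BJ)/def2-TZVP//B3LYP-D3(BJ)/def2-SVP moves the barrier, counted from the reactant at its lowest located minimum, by 0.5 kcal/mol, which counts as about the same.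

Next comes a barrier in electronic energy above the reactant at its lowest located minimum at B3LYP/6-31G(d)//B3LYP-D3(BJ)/def2-SVP in the gas phase that comes to 24.5 kcal/mol. With it goes a reaction energy in electronic energy between the separate, relaxed molecules of the two sides at B3LYP/6-31G(d)//B3LYP-D3(BJ)/def2-SVP in the gas phase that comes to 3.2 kcal/mol. In electronic energy in the gas phase, the change from B3LYP-D3(BJ)/def2-SVP to B3LYP/6-31G(d)//B3LYP-D3(BJ)/def2-SVP moves the barrier, counted from the reactant at its lowest located minimum, by 0.7 kcal/mol, which counts as about the same.

A different functional on that same basis set brings a barrier in electronic energy above the reactant at its lowest located minimum at M06-2X/6-31G(d)//B3LYP-D3(BJ)/def2-SVP in the gas phase that comes to 24.9 kcal/mol. The two sides there are separated by a reaction energy in electronic energy between the separate, relaxed molecules of the two sides at M06-2X/6-31G(d)//B3LYP-D3(BJ)/def2-SVP in the gas phase that comes to 2.2 kcal/mol. In electronic energy in the gas phase, the change from B3LYP-D3(BJ)/def2-SVP to M06-2X/6-31G(d)//B3LYP-D3(BJ)/def2-SVP raises the barrier, counted from the reactant at its lowest located minimum, by 1.1 kcal/mol.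

One further functional remains, on the basis set of the optimisation, and for it the computed figure is a barrier in electronic energy above the reactant at its lowest located minimum at PBE0-D3(BJ)/def2-SVP//B3LYP-D3(BJ)/def2-SVP in the gas phase that comes to 22.7 kcal/mol. The last entry for the two sides is a reaction energy in electronic energy between the separate, relaxed molecules of the two sides at PBE0-D3(BJ)/def2-SVP//B3LYP-D3(BJ)/def2-SVP in the gas phase that comes to 2.1 kcal/mol.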